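The reactant `N/[CH:2]=[CH:5]\[C:8](=[O:6])[O:4]N` carries an amino group on the alkene carbon C2. The neighbouring alkene carbon C5 is joined to the acyl carbon C8. C8 bears the carbonyl oxygen O6 and the oxygen O4, and O4 carries an amino group of its own. In the product `N[O:4][CH:2](N)[CH:5]=[C:8]=[O:6]` the oxygen O4 sits on C2, which now holds both the amino group and the aminoxy group, and the atoms C5, C8 and O6 make up a ketene. The labelled reaction is `N[O:4][C:8](=[O:6])/[CH:5]=[CH:2]\N>>N[O:4][CH:2](N)[CH:5]=[C:8]=[O:6]`. Read off the drawings, C2-O4 forms and C8-O4 breaks. C5-C2 drops to a single bond and C8-C5 rises to a double bond. The reacting atoms O4, C8, C5 and C2 close a ring of four atoms at the transition state, so the step is a shift of O4 from one end of a three-carbon chain to the other.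

From the structures alone a forecaster reasoned as follows. The forecaster thought that the amino group on C2 would push electron density along the alkene into the carbonyl group and so weaken the acyl-oxygen bond. It reasoned that this bond would stretch first, and that O4 would swing over to C2 only afterwards. The forecaster expected a single continuous event, because a separated ion pair should find no place to settle in a medium-free environment. The forecaster judged the product to be less stabilised than the conjugated reactant, and it therefore expected a transition state close to the product side. A four-centre shift with charge separation should, in the forecaster's view, cost a high barrier.

What does the path itself show? Two conventions come first. For the energies, barriers are counted from the minimum at the reactant end of the path; unless something else is named they are given in electronic energy, in the gas phase, at B3LYP-D3(BJ)/def2-SVP. For the bonds, by bond order is meant the Wiberg bond order in the IAO basis, by charge the IAO charge.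

The place to look at the start of the bond changes is the position of O4 between its two carbon partners: at 2% of the stretch of the path in which the bonds change the electronic energy at B3LYP-D3(BJ)/def2-SVP in the gas phase is 35.7 kcal/mol above the minimum at the reactant end of the path, with C2-O4 at 2.38 Å (bond order 0.04), C8-O4 at 1.43 Å (0.89). The next question is where on this stretch the energy maximum stands. According to the calculation, the transition state lies at 35% of the stretch of the path in which the bonds change. On the position, the blind forecast that the transition state would be late does not hold: judged by how far the bond changes have come, the transition state is early.

How high is that maximum? The calculation gives a barrier of 51.4 kcal/mol in electronic energy above the minimum at the reactant end of the path at B3LYP-D3(BJ)/def2-SVP in the gas phase. A single-point energy on the same geometry gives a barrier of 50.4 kcal/mol in electronic energy above the minimum at the reactant end of the path at ωB97M-V/def2-TZVP//B3LYP-D3(BJ)/def2-SVP in the gas phase. On the height, the blind forecast of 48.0 kcal/mol for the barrier in electronic energy above the minimum at the reactant end of the path at B3LYP-D3(BJ)/def2-SVP in the gas phase came out 3.4 kcal/mol too low.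

Beyond the maximum the thing to watch is how the two bonds to O4 share the change. According to the calculation, C2-O4 reaches half of its change at 51% of the stretch of the path in which the bonds change, and C8-O4 reaches half of its change at 55% of that stretch. On the sequence, the blind forecast that C8-O4 would change before C2-O4 along the path does not hold: along the path C2-O4 and C8-O4 change together. On the shape of the path, the forecast that the path would run in one stage holds: along the path the bonds change in one stage.

What remains is the product end of the stretch, where O4 is to be looked at once again between C2 and C8: at 100% of the stretch of the path in which the bonds change the electronic energy at B3LYP-D3(BJ)/def2-SVP in the gas phase is 36.8 kcal/mol above the minimum at the reactant end of the path, with C2-O4 at 1.49 Å (bond order 0.84), C8-O4 at 2.35 Å (0.05).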